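I start where the forecaster started. It had the structures, the bonds that change, the level and the medium. It had no number from the calculation. The drawing comes first: `CC[CH2:4]\[CH:8]=[CH:10]/[CH:5]=[CH:7]\[CH:3]=[CH:1]\F>>CC\[CH:4]=[CH:8]/[CH:10]=[CH:5]\[CH:7]=[CH:3]/[CH2:1]F`.

I read the left side. C4 carries the ethyl group and H4. From C4 the chain runs through C8, C10, C5, C7 and C3 to C1, and C1 bears the fluorine. C8-C10, C5-C7 and C3-C1 are drawn double. On the right side the former H4 sits on C1. H4-C1 forms and H4-C4 breaks. C4-C8, C10-C5 and C7-C3 rise to double bonds. C8-C10, C5-C7 and C3-C1 drop to single bonds.

The step drawn here, read from left to right, is a [1,7]-sigmatropic hydrogen shift.

Now the forecaster's reasoning, in short. The forecaster pictured the chain coiling into a helix. It reasoned that the hydrogen had to pass from one face of the pi system to the other. It judged that a triene is traded for a triene. It concluded that the net drive should be small. The transition state should then be central, with H4 shared between C4 and C1. The forecaster expected H4 to sit marginally closer to C4 than to C1. It reasoned that the breaking bond is the stronger one and that the fluorine on C1 withdraws electrons, but the first reason runs Hammond's postulate backwards: a stronger breaking bond favours a later transition state, with H4 further from C4. Both distances should stand well beyond a normal bond length. The forecaster thought the helical arrangement should cost energy. It reasoned that the fluorinated end should be a reluctant acceptor of hydrogen. It concluded that the barrier should carry both costs.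

That is the forecast. I take the calculation item by item.

I begin with the bond that breaks. The path opens with an H4-C4 distance of 1.11 Å at the reactant end of the path. The optimised saddle has an H4-C4 distance of 1.37 Å at the transition state. The forecast of 1.42 Å for H4-C4 is 0.05 Å longer than the calculated value and counts as a hit.

I turn to the bond that forms. The computed structure has an H4-C1 distance of 1.35 Å. The forecast of 1.48 Å for H4-C1 is 0.13 Å longer than the calculated value. The path closes with an H4-C1 distance of 1.10 Å at the product end of the path.

Lengths are done, so I move to bond orders. The bond orders are of Wiberg's kind, in the IAO basis and the charges are IAO charges, at B3LYP-D3(BJ)/def2-SVP. H4 shows a bond order of 0.46 for H4-C1 at the transition state and a bond order of 0.44 for H4-C4. H4-C1 has covered 49% of the way to its product bond order, and H4-C4 has covered 52% of the way to its product bond order. The two forming and breaking bonds have made 50% of their change in bond order on average.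

Where on the path does the saddle sit? The blind forecast that the transition state would be central holds: the transition state is central. At the transition state, H4-C4 and H4-C1 are about equally far along. I write down a synchronicity of 0.97 at the transition state. The path runs in one stage.

The chain comes next. The bonds drawn double on the right show a bond order of 1.32 for C4-C8 at the transition state, a bond order of 1.39 for C10-C5 and a bond order of 1.44 for C7-C3. The bonds drawn double on the left show a bond order of 1.48 for C8-C10, a bond order of 1.43 for C5-C7 and a bond order of 1.31 for C3-C1.

Energies remain, and I fix the convention for them. Unless something else is named, an energy here is a free energy (low modes after Grimme, 1 atm) at ωB97M-V/def2-TZVP on geometries from B3LYP-D3(BJ)/def2-SVP in the gas phase, and a barrier is counted from the reactant at its lowest located minimum. For the balance of the step I get a 3.2 kcal/mol reaction energy in free energy (low modes after Grimme, 1 atm) between the separate, relaxed molecules of the two sides at ωB97M-V/def2-TZVP//B3LYP-D3(BJ)/def2-SVP in the gas phase. For the climb I take a barrier in free energy (low modes after Grimme, 1 atm) above the reactant at its lowest located minimum at ωB97M-V/def2-TZVP//B3LYP-D3(BJ)/def2-SVP in the gas phase that comes to 29.7 kcal/mol. The blind forecast of 24.0 kcal/mol for the barrier in free energy (low modes after Grimme, 1 atm) above the reactant at its lowest located minimum at ωB97M-V/def2-TZVP//B3LYP-D3(BJ)/def2-SVP in the gas phase lies 5.7 kcal/mol under the calculated value.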